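I start from `Fc1c[cH:8][cH:5][cH:7][c:6]1[O:3][CH2:4][CH:2]=[CH2:10]`. O3 sits on ring carbon C6 and carries the allyl chain through C4. One neighbour of C6 bears fluorine. The other neighbour, C7, bears hydrogen. The chain ends in the methylene carbon C10.

Now the bonds. C7-C10 forms. O3-C4 breaks. C6-O3 rises to a double bond, and C4-C2 rises to a double bond. C2-C10 drops to a single bond. I get `FC1=C[CH:8]=[CH:5][C@H:7]([CH2:10][CH:2]=[CH2:4])[C:6]1=[O:3]`, a ketone whose six-membered ring keeps two carbon-carbon double bonds. At the saddle point O3, C4, C2, C10, C7 and C6 form a ring of six atoms, a chair.

How high is the climb? The forecaster reasoned that the cost should come from breaking the carbon-oxygen bond and from giving up the stabilization of the benzene ring. It thought that the developing carbonyl and the new carbon-carbon bond would repay only part of this. The fluorine was expected to add a small amount. Folding the allyl chain out of its relaxed form should add some too. For the reaction energy, the forecaster reasoned that the ring's loss would outweigh the new carbonyl, with fluorine expected to help the product slightly.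

I fix my convention: the level is ωB97M-V/def2-TZVP//B3LYP-D3(BJ)/def2-SVP in the gas phase and the energies are given in electronic energy, unless something else is named; a barrier is counted from the reactant at its lowest located minimum. At the chair saddle point I find a 38.9 kcal/mol barrier in electronic energy above the reactant at its lowest located minimum at ωB97M-V/def2-TZVP//B3LYP-D3(BJ)/def2-SVP in the gas phase. The blind forecast of 33.0 kcal/mol for the barrier in electronic energy above the reactant at its lowest located minimum at ωB97M-V/def2-TZVP//B3LYP-D3(BJ)/def2-SVP in the gas phase was 5.9 kcal/mol too low. On the other side of the step, the blind forecast of 6.0 kcal/mol for the reaction energy in electronic energy between the separate, relaxed molecules of the two sides at ωB97M-V/def2-TZVP//B3LYP-D3(BJ)/def2-SVP in the gas phase was 3.4 kcal/mol too low.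

Next, the kind of energy. I go on with zero-point energy: going from electronic energy to electronic energy with zero-point energy at B3LYP-D3(BJ)/def2-SVP in the gas phase lowers the barrier, counted from the reactant at its lowest located minimum, by 1.4 kcal/mol. For the enthalpy, going from electronic energy to enthalpy at B3LYP-D3(BJ)/def2-SVP in the gas phase lowers the barrier, counted from the reactant at its lowest located minimum, by 1.7 kcal/mol. The free energy of activation is the free energy of the saddle point minus that of the reactant, thermal and entropy terms included. The harmonic treatment yields a 38.6 kcal/mol barrier in free energy (harmonic, 1 atm) above the reactant at its lowest located minimum at ωB97M-V/def2-TZVP//B3LYP-D3(BJ)/def2-SVP in the gas phase. With the low modes treated separately I have a 38.1 kcal/mol barrier in free energy (low modes after Grimme, 1 atm) above the reactant at its lowest located minimum at ωB97M-V/def2-TZVP//B3LYP-D3(BJ)/def2-SVP in the gas phase. I change the standard state and arrive at a 38.1 kcal/mol barrier in free energy (low modes after Grimme, 1 M) above the reactant at its lowest located minimum at ωB97M-V/def2-TZVP//B3LYP-D3(BJ)/def2-SVP in the gas phase.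

Finally, the level of theory: on the geometries optimised at B3LYP-D3(BJ)/def2-SVP, the saddle point's and those of the minima on both sides, the barrier in electronic energy above the reactant at its lowest located minimum in the gas phase comes to 32.8 kcal/mol at B3LYP-D3(BJ)/def2-SVP, 31.0 kcal/mol at B3LYP-D3(BJ)/6-31G(d), 31.0 kcal/mol at B3LYP-D3(BJ)/def2-TZVP, 40.6 kcal/mol at ωB97X-D/def2-SVP and 38.9 kcal/mol at ωB97M-V/def2-TZVP. Against the geometry's own level, going from B3LYP-D3(BJ)/def2-SVP to ωB97X-D/def2-SVP//B3LYP-D3(BJ)/def2-SVP, in electronic energy in the gas phase, raises the barrier, counted from the reactant at its lowest located minimum, by 7.8 kcal/mol.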